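`C=[C:1]([CH:6]=O)/[CH:5]=[C:8](/N)[CH3:3]`

Six atoms carry everything that changes here, and at the saddle point they close into a ring: H3, C3, C8, C5, C1 and C6. The reactant is `C=[C:1]([CH:6]=O)/[CH:5]=[C:8](/N)[CH3:3]`. What can be read from the drawing alone? C3 is a methyl carbon on C8, which also bears the amino group. C8 is doubly bonded to C5, C5 is singly bonded to C1, and C1 holds both a methylene group and the aldehyde carbon C6. The products are `C=[C:1]=[CH:5][C:8](N)=[CH2:3]` and `O=[CH2:6]`.

Which bonds have to change to get there? C3-H3 breaks and C6-H3 forms, so the hydrogen passes from the methyl group to the aldehyde carbon. C1-C6 breaks, and formaldehyde leaves. In the carbon chain that remains, C3-C8 rises to a double bond, C8-C5 drops to a single bond, and C1-C5 rises to a double bond, which makes C1 the middle atom of an allene.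

How high is the climb, and at what cost does the fragmentation come? A convention has to be fixed for the energies: unless something else is named, an energy here is an electronic energy at B3LYP-D3(BJ)/def2-SVP in the gas phase, and a barrier is counted from the minimum at the reactant end of the path. The calculation then gives a 68.4 kcal/mol barrier in electronic energy above the minimum at the reactant end of the path at B3LYP-D3(BJ)/def2-SVP in the gas phase. For the two ends of the path it gives a reaction energy of 42.8 kcal/mol in electronic energy between the minima at the two ends of the path at B3LYP-D3(BJ)/def2-SVP in the gas phase.

How far does the number move when the same structures are evaluated elsewhere? Take away the dispersion correction and keep the basis set: the calculation gives a 69.5 kcal/mol barrier in electronic energy above the minimum at the reactant end of the path at B3LYP/def2-SVP//B3LYP-D3(BJ)/def2-SVP in the gas phase. As a shift, set against B3LYP-D3(BJ)/def2-SVP, B3LYP/def2-SVP//B3LYP-D3(BJ)/def2-SVP raises the barrier, counted from the minimum at the reactant end of the path, by 1.1 kcal/mol, both in electronic energy in the gas phase. The energy of reaction comes out as a reaction energy of 42.3 kcal/mol in electronic energy between the minima at the two ends of the path at B3LYP/def2-SVP//B3LYP-D3(BJ)/def2-SVP in the gas phase.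

What of the two levels with the triple-zeta basis set? One of them yields a 73.2 kcal/mol barrier in electronic energy above the minimum at the reactant end of the path at M06-2X/def2-TZVP//B3LYP-D3(BJ)/def2-SVP in the gas phase. In terms of the shift, set against B3LYP-D3(BJ)/def2-SVP, M06-2X/def2-TZVP//B3LYP-D3(BJ)/def2-SVP raises the barrier, counted from the minimum at the reactant end of the path, by 4.8 kcal/mol, both in electronic energy in the gas phase. Alongside stands a reaction energy of 40.4 kcal/mol in electronic energy between the minima at the two ends of the path at M06-2X/def2-TZVP//B3LYP-D3(BJ)/def2-SVP in the gas phase.

And the remaining level? Here the calculation gives a 73.9 kcal/mol barrier in electronic energy above the minimum at the reactant end of the path at ωB97M-V/def2-TZVP//B3LYP-D3(BJ)/def2-SVP in the gas phase. For this one, set against B3LYP-D3(BJ)/def2-SVP, ωB97M-V/def2-TZVP//B3LYP-D3(BJ)/def2-SVP raises the barrier, counted from the minimum at the reactant end of the path, by 5.5 kcal/mol, both in electronic energy in the gas phase. The fragmentation itself comes out with a reaction energy of 41.1 kcal/mol in electronic energy between the minima at the two ends of the path at ωB97M-V/def2-TZVP//B3LYP-D3(BJ)/def2-SVP in the gas phase.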